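Which bonds have to be made and broken in `C[C@@H:3]1[O:1][C:2](=O)[CH2:8][CH:5]=[C:9]1Oc1ccccc1>>C/[CH:3]=[C:9](\Oc1ccccc1)[CH:5]=[CH2:8].O=[C:2]=[O:1]`?

As drawn, from left to right, this step is a retro-hetero-Diels-Alder loss of carbon dioxide from a 3,6-dihydro-2-pyranone to a diene.

Two bonds break: C8-C2 and C3-O1. Both lie in the ring that holds the ester group. No new bond joins two atoms that stood apart in the reactant, and every other change is one of bond order between atoms already joined.

What are the molecules on the two sides? The reactant has two six-membered rings: the benzene ring of the phenoxy group and the ring with the ester group. The product side has two molecules. One is an open-chain diene that keeps the phenoxy group. The other is carbon dioxide, made of C2, O1 and the carbonyl oxygen on C2.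

Where do the double bonds of the diene come from? C5-C9, the ring double bond of the reactant, drops to a single bond. C8-C5 rises to a double bond, and C9-C3 rises to a double bond. In the small product, O1-C2 rises to a double bond.

What sits at the reacting atoms? The methyl group stands on C3, a stereocentre in the reactant as drawn. The phenoxy group stands on C9. C8 is a methylene group on both sides, and in the diene it is the open end. As drawn, the methyl group and the phenoxy group lie on the same side of the C9-C3 double bond.

The class is one in which one molecule becomes two; a single level serves throughout, B3LYP-D3(BJ)/def2-SVP in the gas phase, for geometries and harmonic frequencies too; the two reaction energies told here are taken between the separate, relaxed molecules of the two sides, as the product side's energy less the reactant side's. This step's reaction energy: 1.7 kcal/mol in electronic energy, -2.0 kcal/mol with zero-point energy; the correction is -3.7 kcal/mol. Every vibration keeps some energy even at absolute zero, its zero-point energy; two molecules made from one have fewer vibrations together than the one had. Whatever the class, over 8,144 computed steps in which one molecule becomes two, the largest with 24 non-hydrogen atoms, the corrections centre on a median of -3.8 kcal/mol, with four in five between -5.0 kcal/mol and -2.4 kcal/mol; so a step of no known class is estimated by its electronic reaction energy less 3.8 kcal/mol, with 1.4 kcal/mol as the margin. Set apart as this class, 492 counted steps show a median correction of -3.6 kcal/mol, with -3.9 kcal/mol to -3.3 kcal/mol for four in five; the step told here stands inside that range. With the class known, take 3.6 kcal/mol off a further step's electronic reaction energy to get the one with zero-point energy, with a margin of 0.3 kcal/mol (how far that range reaches from its median); it is the correction's spread that the margin measures: how accurate the reaction energy is at this level is another matter. This step by the coarser rule: -2.1 kcal/mol, against -2.0 kcal/mol from the calculation, a gap of 0.1 kcal/mol, inside that rule's margin of 1.4 kcal/mol. The class's rule, worked likewise: 1.7 kcal/mol less 3.6 kcal/mol gives -1.9 kcal/mol, 0.1 kcal/mol from the computed -2.0 kcal/mol, inside the class's margin of 0.3 kcal/mol; here the two rules come equally near.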